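`C[Si](C)(C)O[C@H:7]1[CH:5]=[N:4][CH2:1]1>>C[Si](C)(C)O/[CH:7]=[CH:5]/[N:4]=[CH2:1]`

`CC(C)[C@H:7]1[CH:5]=[N:4][CH2:1]1>>CC(C)/[CH:7]=[CH:5]/[N:4]=[CH2:1]`

The pair shown is made of two reactions of a single class: from left to right as drawn, a four-electron ring opening of a 1-azetine each time.

The one change between the two structures is the group on C7: a trimethylsiloxy group, bound through its oxygen, in the trimethylsiloxy member, and an isopropyl group, bound through its central carbon, in the isopropyl member. The left-hand side of each reaction is a four-membered ring of C7, C5, N4 and C1, with a double bond between C5 and N4. The right-hand side is an open chain running C7, C5, N4, C1, with C1 as a methylene end. The same bonds change in both members. C7-C1 breaks. C7-C5 rises to a double bond, N4-C1 rises to a double bond, and C5-N4 drops to a single bond. The changed group thus sits on an atom whose bonds change, on both sides: on a ring carbon on the left, and on the chain end opposite C1 on the right.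

Reaction energies are ranked with their signs, the more negative being the lower, and not ranked at 1.0 kcal/mol or less apart; either member's reaction energy is a difference between the reactant and the product, each at its lowest located minimum: right-hand side less left-hand side; the structures of reactants and products were optimised once, in the gas phase, and both media use them; neither the kind of energy nor the level changes: each number is an electronic reaction energy at B3LYP-D3(BJ)/def2-SVP.

The trimethylsiloxy member has a reaction energy of -14.0 kcal/mol in the gas phase, the isopropyl member one of -9.3 kcal/mol; the difference comes to 4.7 kcal/mol, and the lower value belongs to the trimethylsiloxy member.

The reaction energies in a conductor-like polarizable continuum model of acetonitrile are -13.8 kcal/mol (the trimethylsiloxy member) and -8.3 kcal/mol (the isopropyl member); the difference comes to 5.5 kcal/mol, and the lower value belongs to the trimethylsiloxy member.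

The difference, the isopropyl member's reaction energy less the trimethylsiloxy member's, is itself a reaction energy: that of a formal exchange, the isopropyl member's reaction run forwards and the trimethylsiloxy member's run backwards.

As the medium changes, the trimethylsiloxy member's reaction energy shifts by +0.2 kcal/mol, the isopropyl member's by +1.0 kcal/mol: the difference goes from +4.7 kcal/mol to +5.5 kcal/mol, a change of 0.8 kcal/mol.

From 264 reactions of this class 313 pairs were formed and counted: signs aside, the median is 0.9 kcal/mol for a reaction energy's shift and 0.4 kcal/mol for a difference's change, and 0.8 kcal/mol bounds the change in eight pairs out of ten; of 232 pairs with a lower member in the gas phase, that member is still the lower in the conductor-like model of acetonitrile in 218, the other one in none, and the call is too close in 14; this pair was itself counted.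

Looking ahead to the next pair of this class, take the difference as it stands in the gas phase and use that value in the conductor-like model of acetonitrile: eight pairs out of ten stay within 0.8 kcal/mol; the ranking is kept in 218 of 232 ranked pairs; single reaction energies are shifted at least twice as much, 0.9 kcal/mol against 0.4 kcal/mol in the median; what is measured is the change of medium, not the error of the continuum model.

The rule, applied to this pair, misses by 0.8 kcal/mol, within the 0.8 kcal/mol allowed; and the trimethylsiloxy member keeps the lower reaction energy from the gas phase to the conductor-like model of acetonitrile.

How often such an estimate holds was counted on some computed cases of the class; for further cases it may hold less often.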